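Student: How high is the climb for opening this three-membered ring, and how far has the breaking bond gone at the top?

Tutor: Let us begin with what the forecaster could see and what it could not. It had the structures, the bonds that change, the level and the medium; it had no number from the calculation. The reaction as drawn is `CC(C)C[C:2]1(C)[NH:8][NH:6]1>>[H]/[N:6]=[NH+:8]/[C-:2](C)CC(C)C`. Read the left side slowly. C2, N6 and N8 make a ring of three atoms, and C2 carries a methyl group and an isobutyl group. Each nitrogen carries one hydrogen. On the right side the ring is open. C2-N6 breaks and N8-N6 rises to a double bond. N8 bears a formal positive charge and C2 a formal negative one.

Now follow the forecaster through those drawings. The forecaster mistakenly reasoned that the electron pair of the breaking bond would stay on N6 and feed the new double bond to N8; to give the product as drawn, that pair goes to C2 and the lone pair of N8 makes the double bond. It reasoned that keeping the pair on N6 would leave N8 cationic and C2 a carbanion, though that alone would in fact leave C2 positive. The forecaster wrongly judged that no acceptor nearby would stabilise that carbanion; the cationic N8-N6 double bond beside it is such an acceptor and spreads the negative charge onto N6. On its mistaken premise, the forecaster argued that separating charges in this way should be costly, and that alkyl groups on C2 should make matters worse. Opening the ring should help, and the new double bond should repay part of the cost. From all this the forecaster inferred a figure for the barrier. The forecaster concluded that the product would lie far uphill. It reasoned that the transition state should then resemble the product and be late. The forecaster expected C2-N6 to be stretched well past its ring value and to stop somewhat short of the final separation of those two atoms.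

Let us turn to the calculation, one question at a time. The path has a single stage, with a single imaginary frequency of 604i cm-1.

Your question about height needs one convention. Barriers are counted from the minimum at the reactant end of the path; unless something else is named they are given in electronic energy, in the gas phase, at ωB97M-V/def2-TZVP//B3LYP-D3(BJ)/def2-SVP. For this ring opening the calculation gives a 49.7 kcal/mol barrier in electronic energy above the minimum at the reactant end of the path at ωB97M-V/def2-TZVP//B3LYP-D3(BJ)/def2-SVP in the gas phase. The blind forecast of 44.0 kcal/mol for the barrier in electronic energy above the minimum at the reactant end of the path at ωB97M-V/def2-TZVP//B3LYP-D3(BJ)/def2-SVP in the gas phase lies 5.7 kcal/mol under the calculated value. The whole step comes with a 10.8 kcal/mol reaction energy in electronic energy between the minima at the two ends of the path at ωB97M-V/def2-TZVP//B3LYP-D3(BJ)/def2-SVP in the gas phase.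

Now your second question, the breaking bond. Along the path the calculation takes it from a C2-N6 distance of 1.45 Å at the reactant end of the path to a C2-N6 distance of 2.06 Å at the transition state. The forecast of 2.15 Å for C2-N6 is 0.09 Å longer than the calculated value and counts as a hit.

To follow the electrons we need a second convention. Charges are IAO charges and bond orders are Wiberg bond orders in the IAO basis, at B3LYP-D3(BJ)/def2-SVP. Take the charges on the two atoms of the breaking bond. The calculation places -0.36 e on N6 at the reactant end of the path and -0.54 e on N6 at the transition state. The carbon end shows 0.22 e on C2 at the reactant end of the path and 0.25 e on C2 at the transition state. The bond orders complete the view. The optimised structure has C2-N6 with a bond order of 0.53, C2-N8 with a bond order of 1.26 and N8-N6 with a bond order of 1.05. C2-N6 has covered 73% of the way to its product bond order. As for position along the path, the blind forecast that the transition state would be late holds: this is a late transition state.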